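Start with the groups at the reacting atoms, and read them off the step as drawn: `C/[N:6]=[C:2](\c1ccc(F)cc1)[O:3][C:9](C)=O>>C[N:6]([C:2](c1ccc(F)cc1)=[O:3])[C:9](C)=O`. As drawn, from left to right, this step is a Mumm rearrangement.

What sits on N6 in the reactant? You find a methyl group and a double bond to C2. And on C2? It carries a phenyl ring with a fluorine atom in the para position, and a single bond to O3. O3 is in turn bonded to C9, the carbonyl carbon of an acetyl group: C9 bears a methyl group and a double bond to an oxygen atom of its own, which has no label here. So you are looking at a chain of four reacting atoms, N6, C2, O3 and C9, with the nitrogen at one end and the acetyl carbon at the other. N6 and C9 share no bond in the reactant; C2 and O3 stand between them.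

Which bonds have to change? Go through the two sides and you find that two bonds are made or lost outright: N6-C9 forms and O3-C9 breaks. The acetyl group leaves O3 and ends up on N6. Two further bonds change their order: C2-O3 rises to a double bond, and C2-N6 drops to a single bond.

What is new in the product? N6 now bears three single bonds, to its methyl group, to C2 and to C9, and O3 is a carbonyl oxygen bonded to C2 alone. Does anything join or leave? No: one molecule goes in and one molecule comes out, with the same atoms.

The geometries come from B3LYP-D3(BJ)/def2-SVP; the barriers, electronic energies in the gas phase, count from the reactant at its lowest located minimum. From B3LYP/def2-SVP to B3LYP-D3(BJ)/def2-SVP this step's barrier goes from 16.7 kcal/mol to 17.1 kcal/mol: by +0.4 kcal/mol. Eight of ten of the 110 steps of its class computed alike show a move between -2.0 kcal/mol and +0.3 kcal/mol, with a median of -1.0 kcal/mol: this step lies over the upper end of that span. In eight of ten or more of these steps the class's median, added to the barrier at B3LYP/def2-SVP, gave the barrier at B3LYP-D3(BJ)/def2-SVP to within 1.3 kcal/mol: on a next step of the class computed alike allow for that much. For this step the sum did not come within the allowance: 15.7 kcal/mol, 1.4 kcal/mol from its barrier at B3LYP-D3(BJ)/def2-SVP; with nothing added the two barriers lie 0.4 kcal/mol apart; this step is one of the 110 steps counted.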